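`CN(C)c1cc[c:1]([C:7](=O)[N:6]=[N+:4]=[N-:5])cc1>>CN(C)c1cc[c:1]([N:6]=[C:7]=O)cc1.[N:4]#[N:5]`

`O=[C:7]([N:6]=[N+:4]=[N-:5])[c:1]1cccc(F)c1>>[N:5]#[N:4].O=[C:7]=[N:6][c:1]1cccc(F)c1`

The pair shown is made of two reactions of a single class: from left to right as drawn, a Curtius rearrangement each time.

Same in both: the left-hand side is one molecule, an acyl azide, with the chain C7, N6, N4, N5 running off ring carbon C1 and an oxygen on C7. The right-hand side is two molecules: dinitrogen, made of N4 and N5, and an aryl isocyanate, with N6 on C1 and C7 on N6, still holding its oxygen. The bond changes are shared too. New on the right-hand side is C1-N6. Gone are C1-C7 and N6-N4. C7-N6 rises to a double bond, and N4-N5 rises to a triple bond.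

The one thing that differs is the aryl group that holds C1: 4-(dimethylamino)phenyl in the 4-(dimethylamino)phenyl member, 3-fluorophenyl in the 3-fluorophenyl member. As a whole, this group sits on C7 on the left-hand side and on N6 on the right-hand side, and its ring atom C1 is itself an atom whose bonds change. The substituents that tell the two rings apart stand away from the reacting atoms, across the ring: dimethylamino para to C1, fluorine meta to C1.

Only the kind of energy changes; level and medium stay B3LYP-D3(BJ)/def2-SVP and the gas phase; both reaction energies are defined alike: the difference between the separate, relaxed molecules of the two sides, with the left-hand side subtracted; reaction energies are ranked with their signs, the more negative being the lower, and not ranked at 1.0 kcal/mol or less apart; the four numbers rest on the structures optimised at B3LYP-D3(BJ)/def2-SVP, on which the harmonic frequencies are computed at the same level; free energy is meant at 298.15 K, with each molecule as an ideal gas at 1 atm; one molecule ends as two in both reactions: translation and rotation are gained at the cost of vibration, a gain of entropy that the free energy counts and the electronic energy does not.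

In electronic energy, -40.6 kcal/mol is computed as the reaction energy of the 4-(dimethylamino)phenyl member, -44.2 kcal/mol as that of the 3-fluorophenyl member: the 3-fluorophenyl member is lower in reaction energy by 3.6 kcal/mol.

Taken in free energy, the reaction energy is -54.3 kcal/mol in the 4-(dimethylamino)phenyl member's case and -57.2 kcal/mol in the 3-fluorophenyl member's; the difference comes to 2.9 kcal/mol, and the lower value belongs to the 3-fluorophenyl member.

Subtracting the 4-(dimethylamino)phenyl member's reaction energy from the 3-fluorophenyl member's gives the energy of a formal exchange: the 3-fluorophenyl member's reaction forwards, the 4-(dimethylamino)phenyl member's backwards.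

From electronic energy to free energy, -13.7 kcal/mol is the shift of the 4-(dimethylamino)phenyl member's reaction energy and -13.0 kcal/mol that of the 3-fluorophenyl member's; the difference was -3.6 kcal/mol and becomes -2.9 kcal/mol: a change of 0.7 kcal/mol.

For 297 pairs from 203 reactions of the class, the median shift of a reaction energy is 12.7 kcal/mol in size, the median change of a difference 0.4 kcal/mol; eight in ten differences change by 0.8 kcal/mol or less; of 148 pairs with a lower member in electronic energy, that member is still the lower in free energy in 126, the other one in none, and the call is too close in 22; this pair is part of that count.

For one more pair from the class, the difference in electronic energy serves as the estimate in free energy, to within 0.8 kcal/mol eight times out of ten; the lower member stays the lower in 126 of 148 pairs that can be ranked; single reaction energies are shifted at least twice as much, 12.7 kcal/mol against 0.4 kcal/mol in the median; what is measured is the change of the kind of energy, not the error of the harmonic treatment.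

This pair's own difference changes by 0.7 kcal/mol between the two settings, within the rule's 0.8 kcal/mol; the 3-fluorophenyl member stays the lower member, in electronic energy and in free energy.

How often such an estimate holds was counted on some computed cases of the class; for further cases it may hold less often.

On the same geometries the more reliable ωB97M-V/def2-TZVP gives electronic reaction energies of -49.7 kcal/mol for the 4-(dimethylamino)phenyl member and -53.3 kcal/mol for the 3-fluorophenyl member.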